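`CC(C)(C)[C:6]1=[CH:8][C@:3]2(Cl)[C:2](=O)[O:11][C@H:1]1[CH:5]=[CH:10]2>>O=[C:2]=[O:11].CC(C)(C)[c:6]1[cH:1][cH:5][cH:10][c:3](Cl)[cH:8]1`

`O=[C:2]1[O:11][C@@H:1]2[CH:5]=[CH:10][C@@:3]1(Cl)[CH:8]=[C:6]2Br>>O=[C:2]=[O:11].Cl[c:3]1[cH:10][cH:5][cH:1][c:6](Br)[cH:8]1`

The two reactions shown share their class: either one, taken from left to right as drawn, is a retro-Diels-Alder loss of carbon dioxide from the bicyclic adduct of a 2-pyrone and an alkyne.

The one change between the two structures is the group on C6: the tert-butyl member carries a tert-butyl group there, the bromo member a bromine atom. On the left-hand side of each reaction stands a bicyclic lactone: a carbon ring of C1, C5, C10, C3, C8 and C6 with double bonds C10-C5 and C8-C6, bridged between C1 and C3 by O11 and the carbonyl carbon C2, with chlorine on C3. On the right-hand side stand carbon dioxide and a benzene ring with chlorine on C3 and the member's group on C6. C3-C2 and C1-O11 are gone in both reactions, and O11-C2 rises to a double bond in carbon dioxide. In the ring, C3-C10, C3-C8, C5-C1 and C1-C6 gain double-bond character, and C10-C5 and C8-C6, drawn double on the left, are benzene ring bonds on the right. On the left-hand side the group sits on C6, an end of C8-C6 and C1-C6 and the neighbour of C1, which loses its bond to O11. On the right-hand side it sits on the ring carbon between C1 and C8, with C8 separating it from C3.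

Which member has the lower, that is the more negative, reaction energy is said only for differences above 1.0 kcal/mol; right-hand side less left-hand side, taken between the separate, relaxed molecules of the two sides: that is either member's reaction energy; the reaction energies compared come from the single level B3LYP-D3(BJ)/def2-SVP, for the gas phase; structures are not part of the comparison: reactants and products are those of B3LYP-D3(BJ)/def2-SVP, and so are the harmonic frequencies; in the zero-point-corrected energy each molecule's electronic energy is raised by the zero-point energy of its harmonic vibrations.

For the reaction energy in electronic energy the calculation returns -49.1 kcal/mol for the tert-butyl member and -53.6 kcal/mol for the bromo member; the two differ by 4.5 kcal/mol, with the bromo member the lower.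

The tert-butyl member's reaction energy in the zero-point-corrected energy amounts to -50.7 kcal/mol, the bromo member's to -55.3 kcal/mol; the bromo member's reaction energy is the lower of the two, by 4.6 kcal/mol.

The difference, the bromo member's reaction energy less the tert-butyl member's, is what a formal exchange would cost or give: the bromo member's reaction forwards together with the tert-butyl member's backwards.

The shifts from electronic energy to the zero-point-corrected energy are -1.6 kcal/mol (the tert-butyl member) and -1.7 kcal/mol (the bromo member); that takes the difference from -4.5 kcal/mol to -4.6 kcal/mol: a change of 0.1 kcal/mol.

The count for this class covers 329 pairs built from 247 reactions: one reaction energy shifts by 1.8 kcal/mol and a pair's difference by 0.1 kcal/mol (median sizes); in eight pairs out of ten the difference changes by 0.2 kcal/mol at most; for the 250 pairs that can be ranked in electronic energy, the ranking in the zero-point-corrected energy is the same in 243, reversed in none and too close to call in 7; this pair was itself counted for the class.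

If a further pair from the class is to be judged, the difference in electronic energy serves as the estimate in the zero-point-corrected energy, to within 0.2 kcal/mol eight times out of ten; the lower member stays the lower in 243 of 250 pairs that can be ranked; single reaction energies are shifted at least twice as much, 1.8 kcal/mol against 0.1 kcal/mol in the median; the 0.2 kcal/mol reflects how the differences scatter, not how accurate the harmonic treatment is.

For this pair the rule is off by 0.1 kcal/mol, a miss within the 0.2 kcal/mol that covers eight pairs in ten; and the bromo member keeps the lower reaction energy from electronic energy to the zero-point-corrected energy.

How often such an estimate holds was counted on some computed cases of the class; for further cases it may hold less often.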